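What sits at the reacting atoms? The drawing is the place to start: `FC(F)(F)[CH2:11]/[C:1](Cl)=[CH:6]\[CH:3]=[CH:8]/[CH:4]=[CH2:2]>>FC(F)(F)/[CH:11]=[C:1](Cl)/[CH:6]=[CH:3]\[CH:8]=[CH:4]/[CH3:2]`. C11 carries H11 and the trifluoromethyl group, its neighbour C1 carries the chlorine, and at the other end of the chain C2 is a terminal methylene carbon. Between C1 and C2 lie C6, C3, C8 and C4, each bearing one hydrogen.

As drawn, from left to right, this step is a [1,7]-sigmatropic hydrogen shift.

What does that demand of the bonds? H11-C11 breaks and H11-C2 forms. C11-C1, C6-C3 and C8-C4 each rise to a double bond, and C1-C6, C3-C8 and C4-C2 each drop to a single bond.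

How hard should this be, judged from the structures alone? The forecaster pictured a helical transition state in which the hydrogen crosses from one face of the triene to the other. It reasoned that the helical chain should bring C11 and C2 close, so the shift should come easily. The forecaster thought the trifluoromethyl group should only slightly weaken the breaking bond, and that the chlorine would stay a spectator. A mildly exothermic step was expected. The forecaster argued that moving the unsaturation inward to a more substituted position should stabilise the product. It also expected a cost from the trifluoromethyl group sitting on a doubly bonded carbon.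

Which energy, and counted from where? The level is ωB97M-V/def2-TZVP//B3LYP-D3(BJ)/def2-SVP in the gas phase and the energies are given in electronic energy, unless something else is named; a barrier is counted from the reactant at its lowest located minimum.

How high, then, is the barrier? The calculation arrives at a 30.7 kcal/mol barrier in electronic energy above the reactant at its lowest located minimum at ωB97M-V/def2-TZVP//B3LYP-D3(BJ)/def2-SVP in the gas phase. The blind forecast of 24.0 kcal/mol for the barrier in electronic energy above the reactant at its lowest located minimum at ωB97M-V/def2-TZVP//B3LYP-D3(BJ)/def2-SVP in the gas phase came out 6.7 kcal/mol too low.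

From where else can the count begin? The minimum at the reactant end of the path is a starting point of its own, and from there the path shows a 24.5 kcal/mol barrier in electronic energy above the minimum at the reactant end of the path at ωB97M-V/def2-TZVP//B3LYP-D3(BJ)/def2-SVP in the gas phase.

Then the level of theory: how much hangs on it? On the geometries optimised at B3LYP-D3(BJ)/def2-SVP, the saddle point's and those of the minima on both sides, the barrier in electronic energy above the reactant at its lowest located minimum in the gas phase comes to 24.1 kcal/mol at B3LYP-D3(BJ)/def2-SVP, 28.0 kcal/mol at B3LYP/6-31G(d), 28.1 kcal/mol at M06-2X/6-31G(d), 22.3 kcal/mol at PBE0-D3(BJ)/def2-SVP and 30.7 kcal/mol at ωB97M-V/def2-TZVP.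

What does each shift amount to against the level of the geometries? Taken one at a time, going from B3LYP-D3(BJ)/def2-SVP to B3LYP/6-31G(d)//B3LYP-D3(BJ)/def2-SVP, in electronic energy in the gas phase, raises the barrier, counted from the reactant at its lowest located minimum, by 3.9 kcal/mol. Next, going from B3LYP-D3(BJ)/def2-SVP to M06-2X/6-31G(d)//B3LYP-D3(BJ)/def2-SVP, in electronic energy in the gas phase, raises the barrier, counted from the reactant at its lowest located minimum, by 4.0 kcal/mol. Finally, going from B3LYP-D3(BJ)/def2-SVP to PBE0-D3(BJ)/def2-SVP//B3LYP-D3(BJ)/def2-SVP, in electronic energy in the gas phase, lowers the barrier, counted from the reactant at its lowest located minimum, by 1.8 kcal/mol.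

Where does the step lead? The step carries a 5.2 kcal/mol reaction energy in electronic energy between the separate, relaxed molecules of the two sides at ωB97M-V/def2-TZVP//B3LYP-D3(BJ)/def2-SVP in the gas phase. The blind forecast of -3.0 kcal/mol for the reaction energy in electronic energy between the separate, relaxed molecules of the two sides at ωB97M-V/def2-TZVP//B3LYP-D3(BJ)/def2-SVP in the gas phase came out 8.2 kcal/mol too low. The path shows a 0.4 kcal/mol reaction energy in electronic energy between the minima at the two ends of the path at ωB97M-V/def2-TZVP//B3LYP-D3(BJ)/def2-SVP in the gas phase. It also shows a -0.1 kcal/mol reaction energy in electronic energy between the minima at the two ends of the path at B3LYP-D3(BJ)/def2-SVP in the gas phase.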